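Study notes on one step, kept for later. What the forecaster could see: the structures, the bonds that change, the level and the medium. What it could not see: any number from the calculation, so no energy, no length and no bond order.

The step as drawn: `COC(=O)[N-:2][N+:7](C)=[CH2:4].COC[C:6]#[CH:8]>>COC[C:6]1=[CH:8][CH2:4][N:7](C)[N:2]1C(=O)OC`. As drawn, from left to right, this step is a 1,3-dipolar cycloaddition of an azomethine imine to an alkyne. Partner A is `[CH2:4]=[N+:7](C)[N-:2]C(=O)OC`, which bears N2, C4 and N7, and partner B is `[CH:8]#[C:6]COC`, which bears C6 and C8.

Reading the drawing of partner A: N7 carries the formal positive charge, a methyl group and a double bond to the methylene carbon C4. Its neighbour N2 carries the formal negative charge and the ester group. Partner B is a terminal alkyne: C8 bears the hydrogen, and C6 bears the methoxymethyl group. On the product side C4-C8 and N2-C6 are new bonds, C4-N7 drops to a single bond, and the triple bond C8-C6 ends up as the double bond of the ring. The product is drawn with a five-membered ring.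

The forecaster reasoned from the substituents. It judged that the ester group drew density away from N2, and so mistook that nitrogen for the less nucleophilic end of the dipole, though in an azomethine imine the terminal nitrogen is the more nucleophilic end. The forecaster thought the methoxymethyl group neither strongly donating nor withdrawing. It expected the alkyne to give no electronic help. The forecaster reasoned that the stabilizing ester group would raise the cost somewhat, and that bending the linear alkyne would cost something as well. The forecaster inferred a figure for the barrier above the complex of the two partners from these costs. The forecaster reasoned that the acylated nitrogen would lag, so N2-C6 should stay noticeably longer than C4-C8 at the transition state. The forecaster concluded that the transition state would be central.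

Now the optimised structures. Along the path the bonds change in one stage. Start with the carbon-carbon contact, where the optimised structure has a C4-C8 distance of 2.21 Å at the transition state. The forecast of 2.15 Å for C4-C8 proved 0.06 Å too short, which counts as a hit. For the same bond, next comes a C4-C8 distance of 1.51 Å at the product end of the path.

The nitrogen side gets its own look, with an N2-C6 distance of 2.38 Å at the transition state. The forecast of 2.40 Å for N2-C6 proved 0.02 Å too long, which counts as a hit. On this bond the path runs on to an N2-C6 distance of 1.42 Å at the product end of the path.

Lengths alone leave the electronic side open, so bond orders come next. The charges are IAO charges and the bond orders are of Wiberg's kind, in the IAO basis, at B3LYP-D3(BJ)/def2-SVP. The two forming bonds carry a C4-C8 bond order of 0.31 at the transition state and an N2-C6 bond order of 0.21. Next to them stand a C4-N7 bond order of 1.44 and a C8-C6 bond order of 2.55.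

Now the progress of the two new bonds. C4-C8 stands at 31% of its change in bond order, and N2-C6 stands at 20% of its change in bond order. On average the two forming bonds stand at 25% of their change in bond order. The blind forecast that the transition state would be central does not hold: the transition state is early.

Then the question of where the charge sits. The calculation has a net charge of 0.01 e on partner A at the transition state and a net charge of -0.01 e on partner B at the transition state. Atom by atom, C4 has -0.19 e on C4 at the reactant end of the path and then -0.14 e on C4 at the transition state. For N2 the pair is -0.39 e on N2 at the reactant end of the path and then -0.34 e on N2 at the transition state.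

The frontier orbitals are worth writing down as well. Partner A has the HOMO of partner A at -6.0 eV at B3LYP-D3(BJ)/def2-SVP and the LUMO of partner A at -1.6 eV at B3LYP-D3(BJ)/def2-SVP. Partner B has the HOMO of partner B at -7.4 eV at B3LYP-D3(BJ)/def2-SVP and the LUMO of partner B at 0.6 eV at B3LYP-D3(BJ)/def2-SVP. The gap from the HOMO of partner B to the LUMO of partner A at B3LYP-D3(BJ)/def2-SVP, 5.8 eV, is smaller than the gap from the HOMO of partner A to the LUMO of partner B at B3LYP-D3(BJ)/def2-SVP, 6.6 eV.

Energies now. Unless something else is named, barriers are counted from the complex of the two partners and given in electronic energy, in the gas phase, at ωB97M-V/def2-TZVP//B3LYP-D3(BJ)/def2-SVP. Getting the two partners into their transition-state shapes has a price: the electronic distortion energy of partner A at B3LYP-D3(BJ)/def2-SVP in the gas phase, 8.0 kcal/mol, and that of partner B, 7.7 kcal/mol, are about the same. Against this price stands an electronic interaction energy of -16.2 kcal/mol between the two distorted partners at the transition state at B3LYP-D3(BJ)/def2-SVP in the gas phase.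

Across the whole path the calculation has a reaction energy of -59.9 kcal/mol between the minima at the two ends of the path, in electronic energy at ωB97M-V/def2-TZVP//B3LYP-D3(BJ)/def2-SVP in the gas phase.

Last, the height of the climb: the calculation arrives at a barrier of 10.8 kcal/mol above the complex of the two partners, in electronic energy at ωB97M-V/def2-TZVP//B3LYP-D3(BJ)/def2-SVP in the gas phase. The blind forecast of 21.5 kcal/mol for the barrier in electronic energy above the complex of the two partners at ωB97M-V/def2-TZVP//B3LYP-D3(BJ)/def2-SVP in the gas phase proved 10.7 kcal/mol too high.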